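`[CH:4]#[N+:2][S-:8].C[C:3](C)=[CH:6]c1ccoc1>>C[C:3]1(C)[CH:4]=[N:2][S:8][C@H:6]1c1ccoc1`

`C[C:4]#[N+:2][S-:8].C[C:3](C)=[CH:6]c1ccoc1>>C[C:4]1=[N:2][S:8][C@H:6](c2ccoc2)[C:3]1(C)C`

Read from left to right, both reactions drawn here are of one class: each is a 1,3-dipolar cycloaddition of a nitrile sulfide to an alkene.

The single change between the two structures lies in the nitrile sulfide: the hydrogen member carries a hydrogen atom on C4, and the methyl member carries a methyl group on that atom. Everything else in the two reactants is shared. In each nitrile sulfide, C4 is triply bonded to N2 and N2 is singly bonded to S8, with the formal positive charge on N2 and the formal negative charge on S8. The alkene of both members has its double bond between C3 and C6; C3 bears two methyl groups, and C6 bears one hydrogen and a furan ring. Two bonds form: C4-C3 and S8-C6. No bond is drawn as breaking. C3-C6 drops to a single bond, and C4-N2, drawn triple in the reactant, is drawn double in the product. The varied group thus sits directly on C4, an atom that gains a bond. Each product is a five-membered ring of three carbons, one nitrogen and one sulfur. In that ring, C3 keeps its two methyl groups, C6 its furan ring and C4 the group that differs.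

Two barriers that lie 1.0 kcal/mol or less apart count as too close to call; either member's barrier starts from the separated molecules; both media use one set of geometries, optimised in the gas phase; all barriers here are electronic energies from one level, B3LYP-D3(BJ)/def2-SVP.

In the gas phase, the hydrogen member has a barrier of 7.0 kcal/mol and the methyl member one of 9.2 kcal/mol, a gap of 2.2 kcal/mol with the hydrogen member as the lower.

For the hydrogen member the barrier in a conductor-like polarizable continuum model of toluene is 8.1 kcal/mol, for the methyl member it is 10.9 kcal/mol; the gap is 2.8 kcal/mol, and the lower barrier is the hydrogen member's.

The barriers move by +1.1 kcal/mol for the hydrogen member and by +1.7 kcal/mol for the methyl member between the gas phase and the conductor-like model of toluene: the gap (the methyl member's barrier less the hydrogen member's) goes from +2.2 kcal/mol to +2.8 kcal/mol and so moves by 0.6 kcal/mol.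

Across 522 counted pairs of 364 reactions in this class, the median size of a barrier's move is 1.5 kcal/mol, that of a gap's move 0.3 kcal/mol; 0.6 kcal/mol or less is the move of eight gaps in ten; 284 of the pairs have a gap that is called in the gas phase: in the conductor-like model of toluene the order is kept in 258 of these, turned round in none and too close to call in 26; this pair is among those counted.

When a further pair of the class is taken up, the gap in the gas phase stands for the gap in the conductor-like model of toluene, give or take 0.6 kcal/mol in eight cases of ten; against a gap's 0.3 kcal/mol, a barrier's own median move is 1.5 kcal/mol: twice as much or more; these numbers leave aside how near the continuum model comes to the truth.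

This pair's own move of the gap, 0.6 kcal/mol, lies within the 0.6 kcal/mol that covers eight cases of ten; the order of the two holds, with the hydrogen member the lower in the gas phase as in the conductor-like model of toluene.

How often such an estimate holds was counted on some computed cases of the class; for further cases it may hold less often.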